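Which bonds have to be made, and which have to give way, in `C1[CH:4]=[CH:2][CH:3]=[CH:7]1.C[C:1](C)=[S:9]>>C[C:1]1(C)[C@H:4]2C[C@H:7]([CH:3]=[CH:2]2)[S:9]1`? Two bonds form. C4-C1 joins a ring carbon of the diene to the thiocarbonyl carbon, and C7-S9 closes onto sulfur at the other end of the diene. The carbon-sulfur double bond has to yield as well: C1-S9 drops to a single bond. Inside the ring, C4-C2 and C3-C7 each drop to a single bond, while C2-C3 rises to a double bond. The methylene carbon of the ring ends up as a bridge between C4 and C7. The step drawn here, read from left to right, is a hetero-Diels-Alder reaction of a diene with a thiocarbonyl compound.

The saddle point of this step and the minima on both sides were optimised at B3LYP-D3(BJ)/def2-SVP, and every other level here is a single point on those structures. A sceptic needs three things. How high is the barrier at the geometry's own level? What figure does each other level put on this saddle point? By how much does each figure differ from the first? What follows is electronic energy at B3LYP-D3(BJ)/def2-SVP in the gas phase wherever nothing else is named, with each barrier counted from the separated molecules. The reference for everything below is a 4.7 kcal/mol barrier in electronic energy above the separated molecules at B3LYP-D3(BJ)/def2-SVP in the gas phase.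

Does that figure stay put when the basis set is exchanged? Exchanging the basis set alone yields a 4.4 kcal/mol barrier in electronic energy above the separated molecules at B3LYP-D3(BJ)/6-31G(d)//B3LYP-D3(BJ)/def2-SVP in the gas phase. Two of the levels lack the dispersion term, and each needs its own look. On the original basis set, this structure carries a 15.2 kcal/mol barrier in electronic energy above the separated molecules at B3LYP/def2-SVP//B3LYP-D3(BJ)/def2-SVP in the gas phase. On the second basis set, the calculation arrives at a 14.9 kcal/mol barrier in electronic energy above the separated molecules at B3LYP/6-31G(d)//B3LYP-D3(BJ)/def2-SVP in the gas phase. A different functional and a different basis set at once yield an 11.4 kcal/mol barrier in electronic energy above the separated molecules at ωB97X-D/6-311+G(d,p)//B3LYP-D3(BJ)/def2-SVP in the gas phase.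

And the far end of the path? The same five levels can be asked about the product against the reactants. The geometry's own level has a reaction energy in electronic energy between the separate, relaxed molecules of the two sides at B3LYP-D3(BJ)/def2-SVP in the gas phase that comes to -25.5 kcal/mol. The second basis set brings a reaction energy in electronic energy between the separate, relaxed molecules of the two sides at B3LYP-D3(BJ)/6-31G(d)//B3LYP-D3(BJ)/def2-SVP in the gas phase that comes to -25.5 kcal/mol. The two levels that lack the dispersion term give a reaction energy in electronic energy between the separate, relaxed molecules of the two sides at B3LYP/def2-SVP//B3LYP-D3(BJ)/def2-SVP in the gas phase that comes to -15.3 kcal/mol and a reaction energy in electronic energy between the separate, relaxed molecules of the two sides at B3LYP/6-31G(d)//B3LYP-D3(BJ)/def2-SVP in the gas phase that comes to -15.3 kcal/mol. The remaining level closes the series with a reaction energy in electronic energy between the separate, relaxed molecules of the two sides at ωB97X-D/6-311+G(d,p)//B3LYP-D3(BJ)/def2-SVP in the gas phase that comes to -26.1 kcal/mol.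

How wide is each gap from the geometry's own barrier? For the basis set alone, going from B3LYP-D3(BJ)/def2-SVP to B3LYP-D3(BJ)/6-31G(d)//B3LYP-D3(BJ)/def2-SVP, in electronic energy in the gas phase, moves the barrier, counted from the separated molecules, by 0.3 kcal/mol, which counts as about the same. For the level that lacks the dispersion term on the original basis set, going from B3LYP-D3(BJ)/def2-SVP to B3LYP/def2-SVP//B3LYP-D3(BJ)/def2-SVP, in electronic energy in the gas phase, raises the barrier, counted from the separated molecules, by 10.5 kcal/mol. On the second basis set, going from B3LYP-D3(BJ)/def2-SVP to B3LYP/6-31G(d)//B3LYP-D3(BJ)/def2-SVP, in electronic energy in the gas phase, raises the barrier, counted from the separated molecules, by 10.2 kcal/mol (this shift includes the effect of dropping the dispersion correction). For the remaining level, going from B3LYP-D3(BJ)/def2-SVP to ωB97X-D/6-311+G(d,p)//B3LYP-D3(BJ)/def2-SVP, in electronic energy in the gas phase, raises the barrier, counted from the separated molecules, by 6.7 kcal/mol.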